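The bonds to be made and broken can be read from the labels of this reaction: `Clc1ccc([C:7]([CH2:4][CH2:9][CH:8]=[CH2:2])=[CH2:1])cc1>>Clc1ccc([C:7](=[CH2:4])[CH2:1][CH2:2][CH:8]=[CH2:9])cc1`. The step drawn here, read from left to right, is a Cope rearrangement.

The new bond is C2-C1, and it joins two methylene ends. The bond that breaks is C9-C4, which links two methylene carbons in the middle of the chain. Those are the only two sigma bonds that change, but four other bonds have to change order to keep every carbon properly bonded.

Start with the reactant, `C=CCCC(=C)c1ccc(Cl)cc1`, and walk along the reacting atoms: C1, C7, C4, C9, C8, C2. A double bond joins C1 and C7 at one end of this run, and a double bond joins C8 and C2 at the other end. C4 and C9 are the saturated links between them.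

Once C2-C1 forms and C9-C4 breaks, the electrons have to be redistributed along the run. C8-C9 rises to a double bond. C4-C7 rises to a double bond. C2-C8 drops to a single bond, and C7-C1 drops to a single bond.

Now read the product, `C=CCCC(=C)c1ccc(Cl)cc1`. Here the run goes C4, C7, C1, C2, C8, C9, with double bonds at its two ends, between C4 and C7 and between C8 and C9. Its plain structure is the very same string as that of the reactant, so this is one compound turning into itself, and only the labels tell the two sides apart. C1 began as a methylene end and finishes inside the chain, while C4 began inside the chain and finishes as a methylene end.

As for what the reacting atoms carry, C7 bears the benzene ring, and the chlorine sits para to C7 on that ring. C7 keeps this ring on both sides of the arrow. C1, C2, C4 and C9 each carry two hydrogens, and C8 carries one. At the saddle point, the six reacting atoms form a ring with the shape of a chair.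

At B3LYP-D3(BJ)/def2-SVP in the gas phase: electronic energies, counted from the minimum at the reactant end of the path; a bond's progress is the share made of its change in Wiberg bond order between the path's two ends. This step's barrier is 29.9 kcal/mol and its reaction energy 0.0 kcal/mol. The saddle point has C2-C1 at 1.80 Å (bond order 0.67) and C9-C4 at 1.79 Å (bond order 0.69). The 509 steps of its class, computed alike, have a median of 49% for how far the two forming and breaking bonds have come at the saddle point, and eight of ten lie between 47% and 53%; here it is 49% on the mean: this step lies inside that span. Up to a reaction energy of -2.0 kcal/mol, their median, these steps make up the half with the lower reaction energies, with saddle points at a median of 48%; the other half at 50%: in this class the bonds have come less far at the saddle points of the steps with the lower reaction energies; this step is of the half with the higher reaction energies. Beside two other classes computed alike, from the most downhill on, each with its median reaction energy and the median of how far the bonds have come at its saddle points: a diimide reduction of an alkene, 222 steps: -71.4 kcal/mol, 21%; a 1,3-dipolar cycloaddition of a sulfine (a thiocarbonyl oxide) to an alkene, 299 steps: -30.6 kcal/mol, 37%; this step's class, 509 steps: -2.0 kcal/mol, 49%. Eight of ten or more of the steps of this step's class keep within 4 points of its median; allow for as much on a next step of the class; less far the lower that next step's reaction energy. At the more reliable ωB97M-V/def2-TZVP the median reaction energy for the 1,3-dipolar cycloaddition of a sulfine to an alkene would be about -27 kcal/mol in place of -30.6 kcal/mol.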